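Question: which bonds change in this step, and what margin belongs on its computed barrier?

Read off the drawing, `COC(OC)[N+:5]([BH-:7](C)C)=[CH2:1]>>COC(OC)[N:5]([B:7](C)C)[CH3:1]` has three groups on N5: a dimethoxymethyl group, the methylene carbon C1 joined through a double bond, and B7 joined through a single bond, with two methyl groups and the hydrogen H7 on B7. As drawn, from left to right, this step is a hydride shift from boron to carbon in the Lewis adduct of a borane and an imine. The step starts from the Lewis adduct of the borane and the imine, and the B-N bond stays; the saddle point and the path are computed here for that adduct alone, in the gas phase.

In the reactant `[CH2:1]=[N+:5]([BH-:7](C)C)C(OC)OC`, N5 bears the formal positive charge and B7 the formal negative charge, and B7 has four neighbours. C1 carries two hydrogens and has N5 as its only heavy neighbour. H7 passes from B7 to C1: the B7-H7 bond breaks and the H7-C1 bond forms. The C1-N5 bond drops to a single bond, and C1 ends as a methyl group on N5. The product `COC(OC)[N:5]([CH3:1])[B:7](C)C` is a neutral molecule in which B7 has three neighbours, N5 and two methyl carbons.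

The structures are the gas-phase ones throughout, and a solvent model is laid on them in single-point calculations; each barrier stands above the reactant at its lowest located minimum; all barriers rest on electronic energies from B3LYP-D3(BJ)/def2-SVP. This step's barrier stands at 27.6 kcal/mol in the gas phase and at 29.1 kcal/mol in a conductor-like polarizable continuum model of acetonitrile, a shift of +1.5 kcal/mol with the change of medium. Across the 108 steps counted in this class, this change of medium moves the barrier by +2.7 kcal/mol in the median; +1.9 kcal/mol to +3.3 kcal/mol covers eight of ten steps; this step belongs to those counted and lies below that span. As for a further step of this class, the barrier in the conductor-like model of acetonitrile is estimated as the one in the gas phase plus 2.7 kcal/mol, the margin being 0.8 kcal/mol (so far does the span reach from its median); the margin is as wide as the shift scatters in the class and says nothing of a model's accuracy. Worked through for this step, 27.6 kcal/mol plus 2.7 kcal/mol equals 30.3 kcal/mol; in the conductor-like model of acetonitrile the calculation finds 29.1 kcal/mol, so that 1.2 kcal/mol lies between the two, outside the margin; had nothing been added, 1.5 kcal/mol would lie between the two.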